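Exam question: for the step `COC(=O)C[n:7]1[n:3][n:9][c:6](C(F)(F)F)[n:5]1>>COC(=O)C[N-:7][N+:5]#[C:6]C(F)(F)F.[N:3]#[N:9]`, how high is the barrier, how long are the two breaking bonds at the transition state, and what does that transition state look like?

The forecaster reasoned that the five-membered ring would split into dinitrogen and an open chain. The structures as drawn name the atoms concerned. The ring runs N7, N3, N9, C6, N5 and back to N7. N7 carries a methylene group that leads to the methyl ester, C6 carries the trifluoromethyl group, and N3, N9 and N5 carry no substituent. On the right of the arrow, N3 and N9 stand alone as dinitrogen, joined by a triple bond. N5 stays joined to both of its ring neighbours, with a triple bond to C6 and a formal positive charge, while N7 bears a formal negative charge. C6-N9 and N7-N3 are thus the two ring bonds that must break. The step drawn here, read from left to right, is a loss of dinitrogen from a 2,5-disubstituted tetrazole to a nitrile imine.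

The forecaster reasoned that the break-up would be paid for by the loss of the intact ring. It reasoned that the very strong bond of the departing dinitrogen would repay only part of that bill. The forecaster expected the delocalised open fragment to repay a further part. The forecaster argued that the trifluoromethyl group should resist the positive character that would build on C6 and N5 as C6-N9 stretched. It thought that the ester-bearing methylene would be only mildly withdrawing and would give little help to the negative charge settling on N7. The forecaster assumed that neither group would stabilise the dipole by conjugation in the way aryl groups would. The forecaster judged the height of the barrier from these costs and these missing aids.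

The forecaster expected C6-N9 to be the longer of the two breaking bonds at the saddle point, since loosening it would let the lone pair on N5 start building the triple bond to C6 and would push charge onto the dinitrogen fragment. The forecaster reasoned that N7-N3 should stay the shorter, since its cleavage would leave a bare anionic nitrogen. The forecaster pictured a central transition state, midway along the path.

The answer now moves from the structures to the calculation. What follows is electronic energy at ωB97M-V/def2-TZVP on geometries from B3LYP-D3(BJ)/def2-SVP in the gas phase wherever nothing else is named, with each barrier counted from the minimum at the reactant end of the path.

The first question is the height of the climb. With the saddle point and the minima on both sides kept as optimised at B3LYP-D3(BJ)/def2-SVP, the barrier in electronic energy above the minimum at the reactant end of the path in the gas phase comes to 43.2 kcal/mol at B3LYP-D3(BJ)/def2-SVP, 39.9 kcal/mol at B3LYP-D3(BJ)/def2-TZVP, 50.1 kcal/mol at PBE0-D3(BJ)/def2-TZVP, 50.7 kcal/mol at ωB97X-D/6-311+G(d,p) and 50.7 kcal/mol at ωB97M-V/def2-TZVP. The blind forecast of 42.0 kcal/mol for the barrier in electronic energy above the minimum at the reactant end of the path at ωB97M-V/def2-TZVP//B3LYP-D3(BJ)/def2-SVP in the gas phase was 8.7 kcal/mol too low. For the overall step, the calculation arrives at a 24.7 kcal/mol reaction energy in electronic energy between the minima at the two ends of the path at ωB97M-V/def2-TZVP//B3LYP-D3(BJ)/def2-SVP in the gas phase.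

The second question concerns the geometry of the two breaking bonds. The path opens with a C6-N9 distance of 1.35 Å at the reactant end of the path and reaches a C6-N9 distance of 1.80 Å at the transition state. The forecast of 2.05 Å for C6-N9 was 0.25 Å too long. The other ring bond that must go starts out with an N7-N3 distance of 1.33 Å at the reactant end of the path, and the optimised saddle point has an N7-N3 distance of 2.26 Å at the transition state. The forecast of 1.90 Å for N7-N3 was 0.36 Å too short.

The third question is the look of the transition state. The bond orders are of Wiberg's kind, in the IAO basis and the charges are IAO charges, at B3LYP-D3(BJ)/def2-SVP. The two breaking bonds show a bond order of 0.51 for C6-N9 at the transition state and a bond order of 0.27 for N7-N3. The other three reacting bonds stand at a bond order of 1.85 for C6-N5, a bond order of 2.58 for N3-N9 and a bond order of 1.49 for N5-N7. The path runs in one stage, and along the path C6-N9 lags behind N7-N3. Measured against the two ends of the path, C6-N9 stands at 63% of its change in bond order at the transition state, and N7-N3 stands at 79% of its change in bond order. On average the two breaking bonds stand at 71% of their change in bond order. The blind forecast that the transition state would be central does not hold: this is a late transition state.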